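`CC[C:8](CC)=[O+:9][O-:5]`

Two ethyl groups sit on the reacting carbon C8, and the reacting oxygens O9 and O5 carry no carbon group of their own in the reaction as drawn, `CC[C:8](CC)=[O+:9][O-:5]>>CC[C:8]1(CC)[O:9][O:5]1`. As drawn, from left to right, this step is a closure of a carbonyl oxide to a dioxirane.

The left side is one open-chain molecule. Its C8-O9 bond is drawn double, O9 bears a formal positive charge, and O5, the end atom of the chain, bears a formal negative charge. The two ethyl groups are identical, and each is attached through its methylene carbon. C8 bears no hydrogen on either side.

The right side is also one molecule, with a three-membered ring of one carbon and two oxygens and no formal charge on any atom. The new bond is C8-O5, which closes the ring by joining the negatively charged end oxygen of the chain to the carbon. C8-O9 drops to a single bond. As drawn, no bond breaks outright, and C8 has three bonded neighbours on the left and four on the right.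

A reaction energy here is the product side's energy less the reactant side's, taken between the reactant and the product, each at its lowest located minimum; energies, geometries and harmonic frequencies alike come from B3LYP-D3(BJ)/def2-SVP, gas phase; in this class one molecule becomes another. This step has an electronic reaction energy of -19.1 kcal/mol; with zero-point energy it stands at -18.4 kcal/mol: a correction of +0.7 kcal/mol. The correction is a change in zero-point energy, the energy that every vibration keeps even at absolute zero: no molecule is gained or lost here, so the correction reflects stiffer or softer vibrations, not more or fewer of them. Over 17,607 computed steps of every class in which one molecule becomes another (up to 26 non-hydrogen atoms), the median correction is 0.0 kcal/mol, four in five from -0.9 kcal/mol to +1.9 kcal/mol; without a class to go by, the rule by the count of molecules gives the estimate: the electronic reaction energy itself, with a margin of 1.9 kcal/mol. Taken by itself, this class has 32 counted steps with a median correction of +0.6 kcal/mol, and +0.3 kcal/mol to +0.8 kcal/mol holds four in five; this step's own correction lies inside that range. For a further step of the class: add 0.6 kcal/mol to its electronic reaction energy to obtain the one with zero-point energy; margin 0.3 kcal/mol, and at least four in five of the counted corrections lie that near the median; both margins are on the correction between the two kinds of energy, neither on the level's own error. This step by the count of molecules: -19.1 kcal/mol unchanged, against -18.4 kcal/mol from the calculation, a gap of 0.7 kcal/mol, inside the count's margin of 1.9 kcal/mol. By the class's median, -19.1 kcal/mol plus 0.6 kcal/mol, the estimate for this step is -18.5 kcal/mol: a gap of 0.1 kcal/mol to the computed -18.4 kcal/mol, inside the class's margin of 0.3 kcal/mol; here the class's rule comes nearer.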